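I begin with the drawing: `OC[C:8](CCCC/[CH:9]=[CH:7]/[CH:3]=[CH2:5])=[CH2:2]>>OC[C@:8]12CCCC[C@@H:9]1[CH:7]=[CH:3][CH2:5][CH2:2]2`. C8 carries a hydroxymethyl group and a terminal methylene, C2. C9 is one end of a conjugated chain of four carbons, C9, C7, C3 and C5, and C5 is its methylene end. A tether of four methylene groups joins C8 to C9.

Now I count the changes. C5-C2 forms. C9-C8 forms. C3-C7 rises to a double bond. C5-C3, C7-C9 and C2-C8 each drop to a single bond. So two bonds form, and the product has two six-membered rings sharing C9-C8. The hydroxymethyl group stays on C8. The step drawn here, read from left to right, is an intramolecular Diels-Alder reaction.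

I fix the geometries next. The saddle point and the minima on both sides were optimised at B3LYP-D3(BJ)/def2-SVP. At the saddle point, the ring fusion is trans. Every other level is a single point on those structures. I have three questions. How high is the barrier at each level? What is the reaction energy at each level? By how much does each single-point barrier differ from the barrier at the level of the geometries?

Unless something else is named, an energy here is an electronic energy at B3LYP-D3(BJ)/def2-SVP in the gas phase and a barrier is counted from the reactant at its lowest located minimum. I start from the level of the geometries, where the calculation has a barrier of 25.6 kcal/mol at B3LYP-D3(BJ)/def2-SVP in the gas phase, in electronic energy, above the reactant at its lowest located minimum. The first single point brings a barrier of 27.3 kcal/mol at M06-2X/6-31G(d)//B3LYP-D3(BJ)/def2-SVP in the gas phase, in electronic energy, above the reactant at its lowest located minimum. I keep the same name and change the basis set, and the computed value is a barrier of 28.8 kcal/mol at M06-2X/6-311+G(d,p)//B3LYP-D3(BJ)/def2-SVP in the gas phase, in electronic energy, above the reactant at its lowest located minimum. Another functional on the original basis set brings a barrier of 23.9 kcal/mol at PBE0-D3(BJ)/def2-SVP//B3LYP-D3(BJ)/def2-SVP in the gas phase, in electronic energy, above the reactant at its lowest located minimum. My final single point has a barrier of 32.6 kcal/mol at ωB97X-D/def2-TZVP//B3LYP-D3(BJ)/def2-SVP in the gas phase, in electronic energy, above the reactant at its lowest located minimum.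

Now the reaction energies, in the same order. I begin with a -38.0 kcal/mol reaction energy at B3LYP-D3(BJ)/def2-SVP in the gas phase, in electronic energy, between the reactant and the product, each at its lowest located minimum. Next I write down a -44.1 kcal/mol reaction energy at M06-2X/6-31G(d)//B3LYP-D3(BJ)/def2-SVP in the gas phase, in electronic energy, between the reactant and the product, each at its lowest located minimum. Then comes a -39.9 kcal/mol reaction energy at M06-2X/6-311+G(d,p)//B3LYP-D3(BJ)/def2-SVP in the gas phase, in electronic energy, between the reactant and the product, each at its lowest located minimum. The next entry is a -48.3 kcal/mol reaction energy at PBE0-D3(BJ)/def2-SVP//B3LYP-D3(BJ)/def2-SVP in the gas phase, in electronic energy, between the reactant and the product, each at its lowest located minimum. I close this list with a -39.0 kcal/mol reaction energy at ωB97X-D/def2-TZVP//B3LYP-D3(BJ)/def2-SVP in the gas phase, in electronic energy, between the reactant and the product, each at its lowest located minimum.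

I return to the barriers for the shifts, level by level. For the first single point, going from B3LYP-D3(BJ)/def2-SVP to M06-2X/6-31G(d)//B3LYP-D3(BJ)/def2-SVP, in electronic energy in the gas phase, raises the barrier, counted from the reactant at its lowest located minimum, by 1.7 kcal/mol. With the second basis set, going from B3LYP-D3(BJ)/def2-SVP to M06-2X/6-311+G(d,p)//B3LYP-D3(BJ)/def2-SVP, in electronic energy in the gas phase, raises the barrier, counted from the reactant at its lowest located minimum, by 3.2 kcal/mol. I move to the next name: going from B3LYP-D3(BJ)/def2-SVP to PBE0-D3(BJ)/def2-SVP//B3LYP-D3(BJ)/def2-SVP, in electronic energy in the gas phase, lowers the barrier, counted from the reactant at its lowest located minimum, by 1.7 kcal/mol. One shift remains, and going from B3LYP-D3(BJ)/def2-SVP to ωB97X-D/def2-TZVP//B3LYP-D3(BJ)/def2-SVP, in electronic energy in the gas phase, raises the barrier, counted from the reactant at its lowest located minimum, by 7.0 kcal/mol.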